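`[CH2:1]=[N+:6]=[N-:8].FC(F)[C:4]#[CH:9]>>FC(F)[C:4]1=[CH:9][N:8]=[N:6][CH2:1]1`

`COC(=O)[CH:1]=[N+:6]=[N-:8].FC(F)[C:4]#[CH:9]>>COC(=O)[C@@H:1]1[N:6]=[N:8][CH:9]=[C:4]1C(F)F`

The pair shown is made of two reactions of a single class: from left to right as drawn, a 1,3-dipolar cycloaddition of a diazo compound to an alkyne each time.

One swap separates the two: on C1 the hydrogen member carries a hydrogen where the methoxycarbonyl member carries a methoxycarbonyl group. Left-hand side of the hydrogen member: the diazo compound `[CH2:1]=[N+:6]=[N-:8]` and the alkyne `[CH:9]#[C:4]C(F)F`, which is terminal and has a difluoromethyl group on C4. The methoxycarbonyl member has `COC(=O)[CH:1]=[N+:6]=[N-:8]` as its diazo compound and the same alkyne. Right-hand side, each time: one neutral molecule, a five-membered ring running C1, C4, C9, N8, N6 and back to C1. Two bonds form, C1-C4 and N8-C9; the left-hand side has neither. No bond breaks outright. C1-N6 drops to a single bond, and C4-C9, drawn triple on the left, is double on the right. The formal charges on N6 and N8 are gone. The changed group is on C1 on both sides, directly on an atom whose bonds change: C1 is an end of the new C1-C4 bond and of C1-N6. In the methoxycarbonyl member's product, C1 is a ring stereocentre bearing that group and one hydrogen; in the hydrogen member's product, it is a ring methylene carbon.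

For both members the reaction energy is taken between the separate, relaxed molecules of the two sides, right-hand side less left-hand side; what is compared throughout is the electronic reaction energy in the gas phase; lower means more negative or less positive, and a lower member is named only where the two differ by more than 1.0 kcal/mol; the same structures, those optimised at B3LYP-D3(BJ)/def2-SVP, are used at both levels. Taken at B3LYP/def2-SVP, the reaction energy is -54.1 kcal/mol in the hydrogen member's case and -44.3 kcal/mol in the methoxycarbonyl member's, so that the hydrogen member lies 9.8 kcal/mol lower. The reaction energies at B3LYP-D3(BJ)/def2-SVP are -58.7 kcal/mol (the hydrogen member) and -50.4 kcal/mol (the methoxycarbonyl member), so that the hydrogen member lies 8.3 kcal/mol lower. The difference, the methoxycarbonyl member's reaction energy less the hydrogen member's, is what a formal exchange would cost or give: the methoxycarbonyl member's reaction forwards together with the hydrogen member's backwards. As the level changes, the hydrogen member's reaction energy shifts by -4.6 kcal/mol, the methoxycarbonyl member's by -6.1 kcal/mol; the difference was +9.8 kcal/mol and becomes +8.3 kcal/mol: a change of 1.5 kcal/mol. For this class the count runs over 329 pairs, which draw on 315 reactions: this change of level shifts a reaction energy by 6.8 kcal/mol and the difference within a pair by 0.7 kcal/mol, median sizes; in eight pairs out of ten the difference changes by at most 1.7 kcal/mol; ranking is possible at B3LYP/def2-SVP for 241 pairs: at B3LYP-D3(BJ)/def2-SVP the ranking comes out the same in 218, opposite in 5, too close to call in 18; this pair was itself counted. In the case of one more pair from this class, take the difference as it stands at B3LYP/def2-SVP and use that value at B3LYP-D3(BJ)/def2-SVP: eight pairs out of ten stay within 1.7 kcal/mol; the ranking is kept in 218 of 241 ranked pairs; single reaction energies are shifted at least twice as much, 6.8 kcal/mol against 0.7 kcal/mol in the median; whether either level is right in itself, these counts do not say. This pair: a change of 1.5 kcal/mol in the difference, within the 1.7 kcal/mol that covers eight pairs in ten; the ranking is the same both times: the hydrogen member lies lower at B3LYP/def2-SVP and at B3LYP-D3(BJ)/def2-SVP.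

How often such an estimate holds was counted on some computed cases of the class; for further cases it may hold less often.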